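The forecaster pictured a carbene on seeing the two structures. The reaction as drawn is `[H]/[C-:2]=[O+:5]\[H].COC(C)(O)O[CH3:1]>>COC(C)(O)O[CH2:1][CH2:2][OH:5]`.

What is on the page? Partner A is `[H]/[C-:2]=[O+:5]\[H]`, which bears C2 and O5, and partner B is `COC(C)(O)O[CH3:1]`, which bears C1 and H1. In partner A, C2 carries one hydrogen and is joined to O5, which carries the other hydrogen. That carbon-oxygen link is drawn as a double bond, with a formal minus on C2 and a formal plus on O5. In partner B, C1 is the carbon of a methoxy group, and the oxygen of that group stands on a carbon that also bears a methyl group, a hydroxyl group and a second methoxy group. Across the arrow, C1-C2 forms, C2-H1 forms, C1-H1 breaks and C2-O5 drops to a single bond.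

How high should the barrier be? The forecaster reasoned that the hydroxyl group on C2 would stabilize the carbene by donation from oxygen. That donation should make C2 a weaker electrophile than bare methylene and raise the barrier. The forecaster argued that the ether oxygen on C1 would make the C1-H1 bond a better donor. Hydride character on H1 should build, and the oxygen next to C1 should stabilize the positive charge that develops there. The forecaster weighed the stabilized carbene against the activated bond and settled on a number for the climb above the encounter complex.

What should the saddle point look like? The forecaster pictured a three-centre arrangement with H1 roughly midway between the two carbons. It reasoned that the carbon-carbon bond would still be long and only partly formed. The forecaster assigned C1-H1 and C2-H1 one length each from that picture. The forecaster judged that the transition state would be central, since the transfer of H1 should be roughly midway complete even with the carbon-carbon bond lagging.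

What kind of path comes out of the calculation? The path has a single stage, and the transition state on it has a single imaginary frequency of 917i cm-1.

What does it cost to reach that point? One convention comes first: energies are given in electronic energy at ωB97M-V/def2-TZVP//B3LYP-D3(BJ)/def2-SVP in the gas phase, unless something else is named, and a barrier is counted from the complex of the two partners. The energy splits into the work of distorting each partner and the attraction between them: the 4.3 kcal/mol of electronic energy to distort partner A, the 20.8 kcal/mol of electronic energy to distort partner B and the electronic interaction energy of -22.7 kcal/mol between them add up to the barrier of 2.4 kcal/mol in electronic energy above the separated molecules at B3LYP-D3(BJ)/def2-SVP in the gas phase. The step then shows a barrier in electronic energy above the complex of the two partners at ωB97M-V/def2-TZVP//B3LYP-D3(BJ)/def2-SVP in the gas phase that comes to 20.1 kcal/mol. The blind forecast of 18.0 kcal/mol for the barrier in electronic energy above the complex of the two partners at ωB97M-V/def2-TZVP//B3LYP-D3(BJ)/def2-SVP in the gas phase was 2.1 kcal/mol too low.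

How much does the whole step release? The step comes with a reaction energy in electronic energy between the minima at the two ends of the path at ωB97M-V/def2-TZVP//B3LYP-D3(BJ)/def2-SVP in the gas phase that comes to -72.3 kcal/mol.

Where does H1 stand at the top of the climb? The path sets out with C1-H1 measuring 1.10 Å at the reactant end of the path and reaches C1-H1 measuring 1.36 Å at the transition state. The forecast of 1.30 Å for C1-H1 was 0.06 Å too short, which counts as a hit.

And on the other side of H1? The product end of the path has C2-H1 measuring 1.10 Å at the product end of the path, and the transition state has C2-H1 measuring 1.25 Å at the transition state. The forecast of 1.35 Å for C2-H1 was 0.10 Å too long, which counts as a hit.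

What of the carbon-carbon bond? The transition state has C1-C2 measuring 2.33 Å, set against C1-C2 measuring 1.52 Å at the product end of the path.

Which atoms carry the motion across the saddle point? In the vibration that leads over it, C1-H1 makes up 73% of the stretching of the three forming and breaking bonds in the imaginary mode. On the same count, C2-H1 makes up 26% of the stretching of the three forming and breaking bonds in the imaginary mode, and C1-C2 makes up 1% of the stretching of the three forming and breaking bonds in the imaginary mode.

Which pair of frontier orbitals stands closer? Partner A has the HOMO of partner A at -5.9 eV at B3LYP-D3(BJ)/def2-SVP and the LUMO of partner A at -1.5 eV at B3LYP-D3(BJ)/def2-SVP. Partner B has the HOMO of partner B at -7.3 eV at B3LYP-D3(BJ)/def2-SVP and the LUMO of partner B at 1.3 eV at B3LYP-D3(BJ)/def2-SVP. Across the two partners, the gap from the HOMO of partner A to the LUMO of partner B at B3LYP-D3(BJ)/def2-SVP, 7.2 eV, is larger than the gap from the HOMO of partner B to the LUMO of partner A at B3LYP-D3(BJ)/def2-SVP, 5.8 eV.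

Which way does charge pass between them? For this question and the next, by bond order is meant the Wiberg bond order in the IAO basis, by charge the IAO charge, at B3LYP-D3(BJ)/def2-SVP. At the top of the climb, partner B has given up 0.17 e of charge at the transition state, and partner A has taken up 0.17 e of charge at the transition state.

How far have the bonds come? The transition state carries a bond order of 0.37 for C1-H1 at the transition state, a bond order of 0.57 for C2-H1 and a bond order of 0.47 for C1-C2. The link between C2 and O5 stands at a bond order of 1.16 for C2-O5. Set against the ends of the path, C1-H1 has covered 61% of the way to its product bond order, and C2-H1 has covered 61% of the way to its product bond order. For the carbon-carbon bond, C1-C2 has covered 46% of the way to its product bond order. On average the three forming and breaking bonds stand at 56% of their change in bond order, and the structure has a synchronicity of 0.92 at the transition state. The blind forecast that the transition state would be central holds: this is a central transition state.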